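`COc1ccc([C:8]2=[CH:3][C@@H:6](C)[C:1](=[O:2])[CH2:9]2)cc1`

A para-methoxyphenyl group sits on C8 and a methyl group on C6, where one hydrogen and a drawn stereocentre complete the substitution; C9 is a methylene carbon, C3 carries one hydrogen, and C1 bears the ketone oxygen O2. The step is drawn as `COc1ccc([C:8]2=[CH:3][C@@H:6](C)[C:1](=[O:2])[CH2:9]2)cc1>>COc1ccc([C:8](/[CH:3]=[CH:6]\C)=[CH2:9])cc1.[C-:1]#[O+:2]`. The step drawn here, read from left to right, is a cheletropic loss of carbon monoxide from a cyclic ketone to a diene. The reactant is a ketone with a five-membered ring that also contains one carbon-carbon double bond. Within that ring, C1 is bonded to C6, C6 to C3, C3 to C8 by the double bond, C8 to C9, and C9 back to C1. Two molecules stand on the product side. One is carbon monoxide, made up of C1 and O2 and drawn with formal charges, negative on carbon and positive on oxygen. The other is an open-chain diene, whose carbon chain runs from the methylene end C9 through C8 and C3 to C6. C6-C1 breaks and C9-C1 breaks, and C1 leaves with O2. No new bond joins atoms that stood apart in the reactant. C6-C3 rises to a double bond, C8-C9 rises to a double bond, and C3-C8 drops to a single bond. C1-O2, drawn double in the ketone, is drawn triple in carbon monoxide. Across C3-C6 the diene is drawn with C8 and the methyl group cis, and the stereocentre at C6 is gone. The geometries come from B3LYP-D3(BJ)/def2-SVP and stay the same at both levels; electronic energies in the gas phase are used throughout; reaction energies are differences between the separate, relaxed molecules of the two sides. At B3LYP-D3(BJ)/def2-SVP this step's reaction energy is 33.0 kcal/mol; at B3LYP-D3(BJ)/def2-TZVP it is 26.5 kcal/mol: the reaction energy shifts by -6.5 kcal/mol. Among the 454 steps counted for this class, the median shift is -6.3 kcal/mol, with eight of ten between -6.9 kcal/mol and -5.6 kcal/mol; among those counted, this step lies inside that span. As to a further step of the class, take 6.3 kcal/mol off the value at B3LYP-D3(BJ)/def2-SVP, and the result estimates its reaction energy at B3LYP-D3(BJ)/def2-TZVP, allowing 0.7 kcal/mol, as far as that span reaches from the median; the margin is on the shift between the two levels alone, not on how accurate either level is. Applied to this step, the rule turns 33.0 kcal/mol into 26.7 kcal/mol (less 6.3 kcal/mol), where B3LYP-D3(BJ)/def2-TZVP gives 26.5 kcal/mol, 0.2 kcal/mol away, inside the margin.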